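How do I follow this step, bond by bond, from the two molecules on the left to the ring on the right?

Begin with the ring of five atoms in which the bonds change, and read those atoms off the drawing: `COC(=O)C[N+:9](=[CH2:6])[O-:2].COC[C:1]#[N:4]>>COC[C:1]1=[N:4][CH2:6][N:9](CC(=O)OC)[O:2]1`. The labels on the atoms are the names we use from here on. Three of the five belong to `[CH2:6]=[N+:9]([O-:2])CC(=O)OC`. In that molecule C6 is double-bonded to N9, N9 carries a positive formal charge, and O2 is bonded to N9 and carries a negative formal charge. The other two belong to `COC[C:1]#[N:4]`, where C1 and N4 share a triple bond. The rest of each molecule stays outside the ring: N9 keeps its side chain with the ester group, and C1 keeps its methoxymethyl group.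

Now look at the right-hand side, `COC[C:1]1=[N:4][CH2:6][N:9](CC(=O)OC)[O:2]1`. Two bonds form, C6-N4 and O2-C1. They tie the two ends of the three-atom chain to the two atoms of the triple bond, so a five-membered ring closes. C6-N9 drops to a single bond. N4-C1 drops to a double bond. The formal charges on N9 and O2 are gone on the right.

The step drawn here, read from left to right, is a 1,3-dipolar cycloaddition of a nitrone to a nitrile.

Two conventions, and then we walk along the path. What follows is electronic energy at B3LYP-D3(BJ)/def2-SVP in the gas phase wherever nothing else is named, with each barrier counted from the complex of the two partners. Bond orders are Wiberg bond orders in the IAO basis.

Keep your eye on two pairs of atoms, C6 with N4 and O2 with C1. 50% into the stretch of the path in which the bonds change, the electronic energy at B3LYP-D3(BJ)/def2-SVP in the gas phase stands at 15.7 kcal/mol above the complex of the two partners; C6-N4 is 2.08 Å long (bond order 0.35), O2-C1 is 1.95 Å long (0.37).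

Where does the transition state lie? The transition state comes at 54% of the stretch of the path in which the bonds change.

How high is that point? In the calculation, the climb comes out as a barrier of 15.9 kcal/mol in electronic energy above the complex of the two partners at B3LYP-D3(BJ)/def2-SVP in the gas phase. Beside it stands a barrier of 17.4 kcal/mol in electronic energy above the complex of the two partners at ωB97M-V/def2-TZVP//B3LYP-D3(BJ)/def2-SVP in the gas phase.

How far have the bond changes come there? Judged by how far the bond changes have come at the transition state, 39% on average (under 40% early, over 60% late), the transition state is early; the per cent of the stretch says where it lies on the way, which is another measure.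

Which of the two new bonds has come further at the transition state? At the transition state, C6-N4 and O2-C1 are about equally far along.

And over the whole path, do C6-N4 and O2-C1 change together or one after the other? Along the path C6-N4 and O2-C1 change together. The path has a single stage.

Now look again at C6-N4 and O2-C1, the two new bonds of the ring. 97% into the stretch of the path in which the bonds change, the electronic energy at B3LYP-D3(BJ)/def2-SVP in the gas phase stands at 12.2 kcal/mol below the complex of the two partners; C6-N4 is 1.54 Å long (bond order 0.94), O2-C1 is 1.44 Å long (0.96). The point at 97% of that stretch is not the path's end: its energy stands 7.1 kcal/mol above the minimum at the product end of the path. The calculation gives a reaction energy in electronic energy between the minima at the two ends of the path at B3LYP-D3(BJ)/def2-SVP in the gas phase that comes to -19.3 kcal/mol.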